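`FC(F)(F)[C:6]1=[CH:1][C@H:7]2O[C@@H:9]1[CH:4]=[CH:3]2`

A trifluoromethyl group sits on C6 of the bicyclic reactant in `FC(F)(F)[C:6]1=[CH:1][C@H:7]2O[C@@H:9]1[CH:4]=[CH:3]2>>FC(F)(F)[c:6]1[cH:1][cH:7]o[cH:9]1.[CH:3]#[CH:4]`, and the neighbouring carbons C1 and C9 each bear one hydrogen. As drawn, from left to right, this step is a retro-Diels-Alder loss of an alkyne from a 7-oxanorbornadiene to a furan. The reactant holds a six-membered carbocycle with the ring order C7, C1, C6, C9, C4, C3, and one oxygen atom spans this ring by bonding to both C7 and C9. These two carbons are the bridgeheads, and each bears one hydrogen. The carbocycle contains two carbon-carbon double bonds. C1-C6 is the substituted one, with a hydrogen on C1 and the trifluoromethyl group on C6. The other double bond, C4-C3, has one hydrogen on each carbon and carries no substituent. The oxygen bridge also closes two five-membered rings: one runs through C7, C1, C6 and C9, and the other runs through C7, C3, C4 and C9. Two bonds break, C7-C3 and C9-C4, and each joins a bridgehead to a carbon of the unsubstituted double bond. Their loss separates C3 and C4 from the bicycle as acetylene, `[CH:3]#[CH:4]`, in which C4-C3 is a triple bond and each carbon bears one hydrogen. Three changes of bond order lie in the five-membered ring through C1 and C6. C7-C1 rises to a double bond, C6-C9 rises to a double bond, and C1-C6 drops to a single bond. The new ring system in `FC(F)(F)[c:6]1[cH:1][cH:7]o[cH:9]1` is a furan, with oxygen between C7 and C9, a hydrogen on each of C1, C7 and C9, and the trifluoromethyl group on C6. Counted from the reactant at its lowest located minimum; in this class one molecule passes through the saddle point; all at B3LYP-D3(BJ)/def2-SVP in the gas phase, the geometries and harmonic frequencies too. Added here is the change in zero-point energy, the energy that a molecule's vibrations keep even at absolute zero. In electronic energy 36.7 kcal/mol, with zero-point energy 33.5 kcal/mol: this reaction's correction comes to -3.2 kcal/mol. 196 reactions counted for the class: a median correction of -2.9 kcal/mol, four in five between -3.4 kcal/mol and -2.3 kcal/mol. For a further reaction of the class: its electronic barrier less 2.9 kcal/mol, margin 0.6 kcal/mol: enough in at least four of five counted reactions. Here: 36.7 kcal/mol less 2.9 kcal/mol leaves 33.8 kcal/mol, against 33.5 kcal/mol computed: 0.3 kcal/mol apart, inside the margin.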